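What has to change, bond by bond, in `O=[C:9](O)[C:6](=[C:5](O)O)[NH2:3]>>O=[C:9](O)[C:5](O)(O)[C-:6]=[NH2+:3]`, and what barrier does that step carry?

One bond has to be made, C5-C9, and one has to be broken, C9-C6. What is called its class here: steps of two public data sets, computed anew, whose bonds form, break and change in order between the same elements and in the same pattern as this one's.

Start with the reactant. Its backbone is the double bond between C5 and C6, with four groups on it and no ring anywhere. C5 carries two hydroxyl groups. C6 carries the amino group through N3 and the carboxyl group through C9. That carboxyl carbon, C9, holds one doubly bonded oxygen and one hydroxyl group, and both oxygens stay on C9 throughout the step as drawn. The molecule has no formal charge on any atom.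

The carboxyl group shifts as a unit from C6 to the neighbouring carbon, C5. The hydroxyl groups stay on C5, the two hydrogens stay on N3, and no hydrogen changes its atom anywhere in the step. In the same step, two bonds change in order: C5-C6 drops to a single bond, and C6-N3 rises to a double bond. At the saddle point, C5, C6 and C9 form a three-membered ring, and C6-N3 lies outside it.

In the product, C5 is a saturated carbon with four single bonds: to its two hydroxyl groups, to C9 and to C6. C6 now bears nothing beyond C5 and N3 and carries a formal negative charge. N3, doubly bonded to C6, carries a formal positive charge.

The geometries come from B3LYP-D3(BJ)/def2-SVP; the barriers, electronic energies in the gas phase, count from the minimum at the reactant end of the path. The barrier of this step: 66.5 kcal/mol at B3LYP/def2-SVP; 66.7 kcal/mol at B3LYP-D3(BJ)/def2-SVP; the move, +0.2 kcal/mol. That move has a median of -0.1 kcal/mol in its class (116 steps computed alike) and runs from -0.6 kcal/mol to +0.3 kcal/mol in eight of ten: this step lies inside that span. A small median move, -0.1 kcal/mol: what counts on a next step of this class computed alike is the allowance, 0.5 kcal/mol around the barrier at B3LYP/def2-SVP with the median added: it held in eight of ten or more of these steps. For this step the sum is 66.4 kcal/mol and the barrier at B3LYP-D3(BJ)/def2-SVP 66.7 kcal/mol: 0.3 kcal/mol apart, within the allowance; with nothing added the two barriers lie 0.2 kcal/mol apart; this step is itself among the 116 steps counted.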